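Which groups sit at the reacting atoms? The reaction as drawn is `C1C[C:4](=[O+:5][O-:8])C1.CC1([SH:3])CC1>>CC1([S:3][C:4]2([O:5][OH:8])CCC2)CC1`. The step drawn here, read from left to right, is an addition of the S-H bond of a single thiol molecule across a carbonyl oxide, computed in the gas phase.

What is each reactant? The carbonyl oxide has a ring of four carbon atoms. C4 belongs to that ring, with a methylene group on either side, and is drawn double-bonded to O5. O5 bears the formal positive charge, and O8, bonded to O5, bears the formal negative charge. The thiol has a ring of three carbon atoms. S3 sits on one of them, a carbon that also carries a methyl group, and S3 bears H3.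

What is the product? It is a single molecule with no formal charges. C4 bears S3 and O5 beside its two methylene neighbours. O5 is bonded to O8, which bears the former H3, and this makes a hydroperoxy group. S3 links C4 to the methyl-bearing carbon of the three-membered ring, and the product is a sulfide.

Which bonds change? C4-S3 forms, and O8-H3 forms. The S3-H3 bond breaks, with H3 passing from S3 to O8. C4-O5 drops to a single bond.

The geometries come from B3LYP-D3(BJ)/def2-SVP and stay the same at both levels; each reaction energy is taken between the separate, relaxed molecules of the two sides; electronic energies in the gas phase are used throughout. At M06-2X/def2-TZVP this step's reaction energy is -51.0 kcal/mol; at ωB97M-V/def2-TZVP it is -50.0 kcal/mol, a shift of +1.0 kcal/mol. Within the class, over 92 counted steps, the median shift is +0.9 kcal/mol, with eight of ten between +0.7 kcal/mol and +1.2 kcal/mol; this step, one of those counted, lies inside that span. Given a further step of the class, the estimate of the reaction energy at ωB97M-V/def2-TZVP is the value at M06-2X/def2-TZVP plus 0.9 kcal/mol; 0.3 kcal/mol is the margin (how far that span reaches from its median); what the margin covers is the shift's spread among the counted steps, not the error of either level. On this step: -51.0 kcal/mol plus 0.9 kcal/mol gives -50.1 kcal/mol, against -50.0 kcal/mol at ωB97M-V/def2-TZVP; the two values lie 0.1 kcal/mol apart, inside the margin; taken over unchanged, the value at M06-2X/def2-TZVP would lie 1.0 kcal/mol from the one at ωB97M-V/def2-TZVP.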